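Which bonds have to be made and broken in this step, `C[Se@@:2](=[O:8])[CH2:1]/[CH:4]=[CH:9]/c1ccco1>>C[Se:2][O:8][C@H:9](c1ccco1)[CH:4]=[CH2:1]`, and what does its barrier say about a next step of the same kind?

The bond to make is C9-O8, and the bond to break is C1-Se2. The step drawn here, read from left to right, is a [2,3]-sigmatropic rearrangement of an allylic sulfoxide or selenoxide (the Mislow-Evans type).

Start with the reactant. Its selenium atom, Se2, carries three groups: a methyl group, the oxygen O8, drawn with a double bond, and the methylene carbon C1. The configuration at Se2 is drawn as defined. From C1 the chain runs to C4, and C4 is joined to C9 by a double bond, drawn trans, with C1 on one side and the furan ring on the other. C4 and C9 each bear one hydrogen. The furan ring is a five-membered ring of four carbons and one oxygen, and it is attached to C9 through the carbon next to its ring oxygen. In the reactant, O8 and C9 are linked only through the chain of four bonds that runs by way of Se2, C1 and C4. The furan ring and the methyl group hold none of the bonds that change.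

In this one step, C9-O8 forms and C1-Se2 breaks. C4-C1 rises to a double bond, C9-C4 drops to a single bond, and Se2-O8 drops to a single bond. At the transition state the reacting atoms C1, Se2, O8, C9 and C4 form a ring of five atoms.

The product, `[CH2:1]=[CH:4][C@H:9]([O:8][Se:2]C)c1ccco1`, has a terminal double bond between C4 and C1. C9 now bears O8, one hydrogen, the furan ring and C4, with its configuration drawn as defined, and Se2 bears the methyl group and O8.

Gas phase, electronic energies, barriers from the reactant at its lowest located minimum; the geometries come from B3LYP-D3(BJ)/def2-SVP. The barrier of this step: 11.5 kcal/mol at B3LYP/def2-SVP; 10.8 kcal/mol at B3LYP-D3(BJ)/def2-SVP; the move, -0.7 kcal/mol. For that change the class's median is -0.8 kcal/mol over 99 steps computed alike; eight of ten lie between -1.5 kcal/mol and +0.1 kcal/mol; this step lies inside that span. For a next step of this class computed alike: add the class's median to the barrier at B3LYP/def2-SVP and allow for 0.9 kcal/mol: in eight of ten or more of these steps the sum lay that near the barrier at B3LYP-D3(BJ)/def2-SVP. For this step too the sum came within the allowance: 10.7 kcal/mol, 0.1 kcal/mol from its barrier at B3LYP-D3(BJ)/def2-SVP; with nothing added the two barriers lie 0.7 kcal/mol apart; this step is itself among the 99 steps counted. On the same geometries the more reliable ωB97M-V/def2-TZVP gives this step a barrier of 19.3 kcal/mol.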